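I read a drawing like this from the two ends of the chain. In `CC/[C:8]([CH:1]=[CH2:6])=[CH:2]/[C:3](C)=[C:9]=O>>CC[C:8]1=[CH:1][CH2:6][C:9](=O)[C:3](C)=[CH:2]1` the left side has C9 as the ketene carbon: it carries the oxygen and is double-bonded to C3, and C3 carries a methyl group. At the other end sits C6, a methylene end, double-bonded to C1. C1 is attached to C8, and C8 carries the ethyl group. C2 bears one hydrogen and links C3 to C8, with its double bond to C8.

On the right side the open chain has become a ring. That ring has six members. C9 keeps its oxygen as a ketone, C6 is now a ring methylene group, and the methyl and ethyl groups stay on C3 and C8.

As drawn, from left to right, this step is a six-electron ring closure of a dienylketene to a cyclohexa-2,4-dienone.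

The new bond is C9-C6, joining the ketene carbon to the methylene end. Around the chain the double bonds shift: C9-C3 drops to a single bond, C3-C2 rises to a double bond, C2-C8 drops to a single bond, C8-C1 rises to a double bond, and C1-C6 drops to a single bond.

What I want from the calculation is a height for the barrier and a place on the path for the transition state. Unless something else is named, an energy here is an electronic energy at B3LYP-D3(BJ)/def2-SVP in the gas phase, and a barrier is counted from the minimum at the reactant end of the path. In the same way, charges are IAO charges and bond orders are Wiberg bond orders in the IAO basis.

The bond to watch along the path is C9-C6. 24% into the stretch of the path in which the bonds change, the electronic energy at B3LYP-D3(BJ)/def2-SVP in the gas phase stands at 5.6 kcal/mol above the minimum at the reactant end of the path; C9-C6 is 2.38 Å long (bond order 0.15).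

Where does the transition state lie? The transition state comes at 38% of the stretch of the path in which the bonds change. How high is the barrier? The calculation gives a barrier of 6.5 kcal/mol in electronic energy above the minimum at the reactant end of the path at B3LYP-D3(BJ)/def2-SVP in the gas phase, with a barrier of 10.2 kcal/mol in electronic energy above the minimum at the reactant end of the path at ωB97M-V/def2-TZVP//B3LYP-D3(BJ)/def2-SVP in the gas phase beside it. How far has the bond change come at that point? Judged by how far the bond change has come at the transition state, 26% (under 40% early, over 60% late), the transition state is early; the per cent of the stretch says where it lies on the way, which is another measure. The path has a single stage.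

Where does C9-C6 reach the midpoint of its change? C9-C6 reaches half of its change at 55% of the stretch of the path in which the bonds change.

Now turn back to C9-C6 and its length. 73% into the stretch of the path in which the bonds change, the electronic energy at B3LYP-D3(BJ)/def2-SVP in the gas phase stands at 7.2 kcal/mol below the minimum at the reactant end of the path; C9-C6 is 1.87 Å long (bond order 0.74). At 73% of that stretch the path is not yet at its end: the energy there lies 27.7 kcal/mol above the minimum at the product end of the path. For the whole step the calculation gives a reaction energy in electronic energy between the minima at the two ends of the path at B3LYP-D3(BJ)/def2-SVP in the gas phase that comes to -34.9 kcal/mol.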